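`C[N+:1](=[CH2:4])[CH-:3]/[CH:5]=[C:9](/c1ccccc1)[CH3:6]`

Start with the drawing. N1 carries a methyl group, a double bond to the methylene carbon C4, and a single bond to C3. N1 bears the formal positive charge and C3 the formal negative one. C3 is joined to C5, and C5 is double-bonded to C9. C9 carries a phenyl ring and the methyl carbon C6, and that methyl group holds the hydrogen H6. Counted along the chain C4, N1, C3, C5, C9, C6, that makes six atoms from the methylene carbon to the methyl carbon.

The reaction as drawn is `C[N+:1](=[CH2:4])[CH-:3]/[CH:5]=[C:9](/c1ccccc1)[CH3:6]>>C[N:1]([CH3:4])/[CH:3]=[CH:5]\[C:9](c1ccccc1)=[CH2:6]`.

The step drawn here, read from left to right, is a [1,6] shift of hydrogen from a methyl group, cis to the dipole on the far carbon of the vinyl group, to the methylene end of a vinyl azomethine ylide, giving an N-methyl-1-aminodiene.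

In the drawing, the H6-C6 bond breaks and the H6-C4 bond forms. N1-C4 drops to a single bond, and C9-C5 drops to a single bond as well. C6-C9 rises to a double bond, and so does C5-C3. The product carries no formal charges.

How high is the barrier to that hydrogen move? How far does the number shift with the kind of energy quoted? How far with the method, on the same geometries? And what happens once a solvent is placed around the molecule?

The setting, unless another is named: electronic energy, ωB97M-V/def2-TZVP//B3LYP-D3(BJ)/def2-SVP, the gas phase, with a barrier measured from the reactant at its lowest located minimum. For this step the calculation gives a barrier of 7.4 kcal/mol at ωB97M-V/def2-TZVP//B3LYP-D3(BJ)/def2-SVP in the gas phase, in electronic energy, above the reactant at its lowest located minimum.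

One saddle point can carry several correct numbers, so take the kinds of energy one at a time. Next on the ladder comes a barrier of 5.7 kcal/mol at ωB97M-V/def2-TZVP//B3LYP-D3(BJ)/def2-SVP in the gas phase, in electronic energy with zero-point energy, above the reactant at its lowest located minimum. Then comes a barrier of 4.7 kcal/mol at ωB97M-V/def2-TZVP//B3LYP-D3(BJ)/def2-SVP in the gas phase, in enthalpy, above the reactant at its lowest located minimum.

The free energy of activation is the gap in Gibbs free energy between the saddle point and the starting minimum, at a given temperature and standard state.

Here the step carries a barrier of 7.9 kcal/mol at ωB97M-V/def2-TZVP//B3LYP-D3(BJ)/def2-SVP in the gas phase, in free energy (harmonic, 1 atm), above the reactant at its lowest located minimum. A different handling of the soft vibrations gives a barrier of 7.0 kcal/mol at ωB97M-V/def2-TZVP//B3LYP-D3(BJ)/def2-SVP in the gas phase, in free energy (low modes after Grimme, 1 atm), above the reactant at its lowest located minimum. Moved to the other standard state, the step shows a barrier of 7.9 kcal/mol at ωB97M-V/def2-TZVP//B3LYP-D3(BJ)/def2-SVP in the gas phase, in free energy (harmonic, 1 M), above the reactant at its lowest located minimum. The same move with the soft vibrations handled the other way shows a barrier of 7.0 kcal/mol at ωB97M-V/def2-TZVP//B3LYP-D3(BJ)/def2-SVP in the gas phase, in free energy (low modes after Grimme, 1 M), above the reactant at its lowest located minimum.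

Now keep the structures and swap the method. With the saddle point and the minima on both sides kept as optimised at B3LYP-D3(BJ)/def2-SVP, the barrier in electronic energy above the reactant at its lowest located minimum in the gas phase comes to 6.2 kcal/mol at B3LYP-D3(BJ)/def2-SVP, 8.5 kcal/mol at M06-2X/def2-TZVP, 4.2 kcal/mol at PBE0-D3(BJ)/def2-SVP, 4.7 kcal/mol at ωB97X-D/def2-SVP and 7.4 kcal/mol at ωB97M-V/def2-TZVP. Set against the method behind the geometries, from B3LYP-D3(BJ)/def2-SVP to M06-2X/def2-TZVP//B3LYP-D3(BJ)/def2-SVP the barrier, counted from the reactant at its lowest located minimum, rises by 2.3 kcal/mol; both barriers are in electronic energy in the gas phase. In the second comparison, from B3LYP-D3(BJ)/def2-SVP to PBE0-D3(BJ)/def2-SVP//B3LYP-D3(BJ)/def2-SVP the barrier, counted from the reactant at its lowest located minimum, falls by 2.0 kcal/mol; both barriers are in electronic energy in the gas phase. In the third, from B3LYP-D3(BJ)/def2-SVP to ωB97X-D/def2-SVP//B3LYP-D3(BJ)/def2-SVP the barrier, counted from the reactant at its lowest located minimum, falls by 1.5 kcal/mol; both barriers are in electronic energy in the gas phase.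

Last comes a continuum placed around the molecule. At B3LYP-D3(BJ)/def2-SVP, in electronic energy, a conductor-like polarizable continuum model of acetonitrile in place of the gas phase raises the barrier, counted from the reactant at its lowest located minimum, by 1.4 kcal/mol. With the second model of that solvent, at B3LYP-D3(BJ)/def2-SVP, in electronic energy, the SMD (solvation model based on density) continuum model of acetonitrile in place of the gas phase raises the barrier, counted from the reactant at its lowest located minimum, by 1.4 kcal/mol. Then the other solvent gets the same two treatments. At B3LYP-D3(BJ)/def2-SVP, in electronic energy, a conductor-like polarizable continuum model of toluene in place of the gas phase moves the barrier, counted from the reactant at its lowest located minimum, by 0.8 kcal/mol: the two values count as about the same. In the second treatment, at B3LYP-D3(BJ)/def2-SVP, in electronic energy, the SMD (solvation model based on density) continuum model of toluene in place of the gas phase moves the barrier, counted from the reactant at its lowest located minimum, by 0.5 kcal/mol: the two values count as about the same.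

Where does the step lead?

The step has a -25.8 kcal/mol reaction energy at ωB97M-V/def2-TZVP//B3LYP-D3(BJ)/def2-SVP in the gas phase, in electronic energy, between the minima at the two ends of the path.

The same step shows a -20.6 kcal/mol reaction energy at B3LYP-D3(BJ)/def2-SVP in the gas phase, in electronic energy, between the minima at the two ends of the path.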